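Nothing here is taken on trust, and the drawing comes under scrutiny before any number does. Begin at the reactant end of the path, with `O=C(C1=CCO[S@](=O)C1)C(F)(F)F`, where every bond stands as drawn. The reaction to examine is `O=C(C(F)(F)F)[C:3]1=[CH:7][CH2:4][O:1][S@:2](=O)[CH2:5]1>>O=C(C(F)(F)F)[C:3]([CH:7]=[CH2:4])=[CH2:5].O=[S:2]=[O:1]`. As drawn, from left to right, this step is a retro-hetero-Diels-Alder loss of sulfur dioxide from a sultine to a diene.

Check the ring atom by atom. C3 is double-bonded to C7, C7 is joined to the methylene carbon C4, C4 to O1, O1 to S2, S2 to the methylene carbon C5, and C5 back to C3: six ring atoms, with sulfur and oxygen adjacent. C3 carries the trifluoroacetyl group, and S2 carries an oxygen outside the ring. C3 and C7 lie between the two methylene carbons. Now hold the right-hand side against all that. The diene `[CH2:4]=[CH:7][C:3](=[CH2:5])C(=O)C(F)(F)F` is the chain C4, C7, C3, C5, with the trifluoroacetyl group still on C3, and `O=[S:2]=[O:1]` holds S2 with O1 and the other oxygen.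

Two bonds break: C5-S2 and C4-O1. Read off the drawing, C3-C7 drops to a single bond. C5-C3 rises to a double bond. C7-C4 rises to a double bond. O1-S2 rises to a double bond. Energies and distances lie outside the drawing and have to come from the calculation.

The level is B3LYP-D3(BJ)/def2-SVP in the gas phase and the energies are given in electronic energy, unless something else is named; a barrier is counted from the minimum at the reactant end of the path. Bond orders are Wiberg bond orders in the IAO basis.

Two atoms deserve a hard look: C5, which holds S2, and C4, which holds O1. What do the lengths of C5-S2 and C4-O1 come to at the opening point on the path? 2% into the stretch of the path in which the bonds change, the electronic energy at B3LYP-D3(BJ)/def2-SVP in the gas phase stands at 5.9 kcal/mol above the minimum at the reactant end of the path; C5-S2 is 1.90 Å long (bond order 0.78), C4-O1 is 1.45 Å long (0.92).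

Where on the path does the transition state lie? The transition state comes at 48% of the stretch of the path in which the bonds change. And judged by the bonds themselves, what kind of transition state is it? Judged by how far the bond changes have come at the transition state, 57% on average (under 40% early, over 60% late), the transition state is central; the per cent of the stretch says where it lies on the way, which is another measure. Along the path the bonds change in one stage.

How high is the barrier? The calculation gives a barrier of 23.9 kcal/mol in electronic energy above the minimum at the reactant end of the path at B3LYP-D3(BJ)/def2-SVP in the gas phase. Beside it stands a barrier of 27.9 kcal/mol in electronic energy above the minimum at the reactant end of the path at ωB97M-V/def2-TZVP//B3LYP-D3(BJ)/def2-SVP in the gas phase.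

Turn back to C5 and C4, and to what still ties them to S2 and O1. What is left of C5-S2 and C4-O1 on the product side of the transition state? 75% into the stretch of the path in which the bonds change, the electronic energy at B3LYP-D3(BJ)/def2-SVP in the gas phase stands at 18.2 kcal/mol above the minimum at the reactant end of the path; C5-S2 is 2.54 Å long (bond order 0.16), C4-O1 is 2.35 Å long (0.11). At 75% of that stretch the path is not yet at its end: the energy there lies 7.1 kcal/mol above the minimum at the product end of the path. The calculation finds a reaction energy in electronic energy between the minima at the two ends of the path at B3LYP-D3(BJ)/def2-SVP in the gas phase that comes to 11.1 kcal/mol.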